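The question is which way round the nitrile oxide `[O-][N+]#CBr` adds across the alkene `C=C(Br)C(=O)OC`, and what barrier each orientation has. In `Br[C:9]#[N+:3][O-:1]` a bromine sits on C9, and C9 is bonded to N3, which carries the terminal oxygen O1. In `COC(=O)[C:8](Br)=[CH2:7]` a bromine and the ester group sit on C8, while C7 is a methylene end that carries only hydrogen. C7 and C8 are joined by the double bond. The two ends of the dipole, C9 and O1, must each bond to one carbon of the alkene, and this can happen in two ways, each closing a ring of five atoms.

The substituted carbon at carbon path is `Br[C:9]#[N+:3][O-:1].COC(=O)[C:8](Br)=[CH2:7]>>COC(=O)[C@@:8]1(Br)[C:9](Br)=[N:3][O:1][CH2:7]1`: C9-C8 and O1-C7 form, and the product is `COC(=O)[C@]1(Br)CON=C1Br`. The substituted carbon at oxygen path is `Br[C:9]#[N+:3][O-:1].COC(=O)[C:8](Br)=[CH2:7]>>COC(=O)[C@@:8]1(Br)[O:1][N:3]=[C:9](Br)[CH2:7]1`: C9-C7 and O1-C8 form, and the product is `COC(=O)[C@:8]1(Br)[CH2:7][C:9](Br)=[N:3][O:1]1`. On both paths the double bond between C7 and C8 drops to a single bond, and the triple bond between C9 and N3 drops to a double bond. The paths thus differ only in which end of the dipole meets C8.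

The forecaster reasoned that the carbon-carbon bond would form earliest and that the oxygen-carbon bond would stay long at the transition state. The forecaster argued that joining C9 to C8 would press the bromine on C9 against the bromine and the ester group on C8. The ester group should polarise the alkene so that C7 would receive the carbon end of the dipole. The oxygen end should then close onto C8. The forecaster expected that the path with the substituted carbon at oxygen would have the lower barrier, and it expected a clear gap between the two barriers.

What follows is electronic energy at ωB97M-V/def2-TZVP on geometries from B3LYP-D3(BJ)/def2-SVP in the gas phase wherever nothing else is named, with each barrier counted from the separated molecules. On the order of the two barriers, the blind forecast that the substituted carbon at oxygen path would have the lower barrier holds: the barrier in electronic energy above the separated molecules at ωB97M-V/def2-TZVP//B3LYP-D3(BJ)/def2-SVP in the gas phase on the substituted carbon at carbon path, 9.9 kcal/mol, is higher than that on the substituted carbon at oxygen path, 8.4 kcal/mol. The blind forecast of 4.0 kcal/mol for the gap by which the substituted carbon at oxygen path would lie below the other, both barriers taken in electronic energy above the separated molecules at ωB97M-V/def2-TZVP//B3LYP-D3(BJ)/def2-SVP in the gas phase, came out 2.5 kcal/mol too large.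

What remains is what the two transition states look like. By bond order is meant the Wiberg bond order in the IAO basis, at B3LYP-D3(BJ)/def2-SVP. In both transition states the ester carbonyl group is s-cis to the reacting C7-C8 double bond, and in each the reacting atoms form a ring of five atoms. On the substituted carbon at carbon path the saddle point shows lengths of 2.29 Å for C9-C8 and 2.18 Å for O1-C7 at the transition state of the substituted carbon at carbon path. Counted by bond order, the two forming bonds have made 27% of their change in bond order on average. The same structure has a synchronicity of 0.92 at the transition state of the substituted carbon at carbon path, and at the transition state of the substituted carbon at carbon path, O1-C7 and C9-C8 are about equally far along. On the substituted carbon at oxygen path the saddle point shows lengths of 2.18 Å for C9-C7 and 2.52 Å for O1-C8 at the transition state of the substituted carbon at oxygen path. Here the two forming bonds have made 22% of their change in bond order on average. This structure has a synchronicity of 0.66 at the transition state of the substituted carbon at oxygen path, and C9-C7 is further along than O1-C8 at the transition state of the substituted carbon at oxygen path.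

With both saddle points described, the paths can be set against each other. The substituted carbon at oxygen path is favoured over the substituted carbon at carbon path, of the paths computed, and the barrier in electronic energy above the separated molecules at ωB97M-V/def2-TZVP//B3LYP-D3(BJ)/def2-SVP in the gas phase of the substituted carbon at carbon path lies 1.5 kcal/mol above that of the substituted carbon at oxygen path.

What sets the two transition states apart? Their place on the path comes next: the transition state is early in both paths. For the progress of the forming bonds, the mean share of their change in bond order that the two forming bonds have made at the transition state of the substituted carbon at oxygen path, 22%, and that at the transition state of the substituted carbon at carbon path, 27%, are about the same. On the balance between the two forming bonds, the synchronicity at the transition state of the substituted carbon at oxygen path, 0.66, is smaller than that at the transition state of the substituted carbon at carbon path, 0.92. For the two ring products at the end of each path, the reaction energy in electronic energy between the separate, relaxed molecules of the two sides at ωB97M-V/def2-TZVP//B3LYP-D3(BJ)/def2-SVP in the gas phase on the substituted carbon at oxygen path, -57.3 kcal/mol, is lower than that on the substituted carbon at carbon path, -52.6 kcal/mol.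

The last question is how far the gap depends on the level of theory. The barrier in electronic energy above the separated molecules at B3LYP-D3(BJ)/def2-SVP in the gas phase on the substituted carbon at carbon path, 5.2 kcal/mol, is higher than that on the substituted carbon at oxygen path, 3.0 kcal/mol.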